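I start with the drawing: `C[C:1]1=[N+:4]([O-:7])CCC1.COC(=O)C[C:9]#[CH:3]>>COC(=O)C[C:9]1=[CH:3][C@@:1]2(C)CCC[N:4]2[O:7]1`. C1 carries a methyl group and stands in a ring, double-bonded to N4. N4 holds the positive charge and also carries O7, which holds the negative one. On the other partner, C3 is the end of a triple bond and bears one hydrogen. C9 is the inner end, and it bears a methylene group that leads on to the ester group. Now I match atoms across the arrow. C1 ends up on C3 and O7 ends up on C9, so two bonds form: C1-C3 and O7-C9. C1-N4 drops to a single bond. C3-C9 is triple on the left and double on the right. As drawn, from left to right, this step is a 1,3-dipolar cycloaddition of a nitrone to an alkyne.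

I take the structures from one optimisation at B3LYP-D3(BJ)/def2-SVP: the saddle point and the minima on both sides. At that saddle point the reacting atoms form a ring of five atoms. Every other level I use is a single point on those structures. Now the open questions. How high is the barrier? How far apart do the levels put it? What follows is electronic energy at B3LYP-D3(BJ)/def2-SVP in the gas phase, with each barrier counted from the separated molecules, wherever nothing else is named.

I begin with the differences, and I change the basis set. Going from B3LYP-D3(BJ)/def2-SVP to B3LYP-D3(BJ)/def2-TZVP//B3LYP-D3(BJ)/def2-SVP, in electronic energy in the gas phase, raises the barrier, counted from the separated molecules, by 6.1 kcal/mol. Next I replace both parts of the level's name. Going from B3LYP-D3(BJ)/def2-SVP to M06-2X/6-311+G(d,p)//B3LYP-D3(BJ)/def2-SVP, in electronic energy in the gas phase, raises the barrier, counted from the separated molecules, by 5.1 kcal/mol.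

Now I turn to the barriers themselves, in that order, with the level of the optimisation in front. My reference is a barrier that comes to 5.4 kcal/mol in electronic energy above the separated molecules at B3LYP-D3(BJ)/def2-SVP in the gas phase. Then comes a barrier that comes to 11.5 kcal/mol in electronic energy above the separated molecules at B3LYP-D3(BJ)/def2-TZVP//B3LYP-D3(BJ)/def2-SVP in the gas phase. Next stands a barrier that comes to 10.5 kcal/mol in electronic energy above the separated molecules at M06-2X/6-311+G(d,p)//B3LYP-D3(BJ)/def2-SVP in the gas phase. The fourth level on my list gives a barrier that comes to 4.4 kcal/mol in electronic energy above the separated molecules at PBE0-D3(BJ)/def2-SVP//B3LYP-D3(BJ)/def2-SVP in the gas phase.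

Does the reaction energy differ from level to level as well? I go through the same levels in the same order. I begin with a reaction energy of -49.5 kcal/mol in electronic energy between the separate, relaxed molecules of the two sides at B3LYP-D3(BJ)/def2-SVP in the gas phase. Then I read a reaction energy of -41.7 kcal/mol in electronic energy between the separate, relaxed molecules of the two sides at B3LYP-D3(BJ)/def2-TZVP//B3LYP-D3(BJ)/def2-SVP in the gas phase. The third level gives a reaction energy of -48.9 kcal/mol in electronic energy between the separate, relaxed molecules of the two sides at M06-2X/6-311+G(d,p)//B3LYP-D3(BJ)/def2-SVP in the gas phase. The fourth gives a reaction energy of -55.9 kcal/mol in electronic energy between the separate, relaxed molecules of the two sides at PBE0-D3(BJ)/def2-SVP//B3LYP-D3(BJ)/def2-SVP in the gas phase.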